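Which bonds have to be made and broken in `O=C/[C:9]([CH:4]=[CH2:2])=[CH:8]/[CH:6]=[C:7]=O>>O=C[C:9]1=[CH:4][CH2:2][C:7](=O)[CH:6]=[CH:8]1`? C7-C2 is the new bond: it joins the ketene carbon C7 to C2, the methylene end of the vinyl group. The drawing shows no bond broken outright: the atoms bonded in the reactant stay bonded in the product. The open chain of the reactant becomes a ring of six atoms in the product: C9, C4, C2, C7, C6 and C8.

The step drawn here, read from left to right, is a six-electron ring closure of a dienylketene to a cyclohexa-2,4-dienone.

What happens to the double bonds of the chain? C4-C2, the double bond of the vinyl group, drops to a single bond. C8-C9 drops to a single bond as well. C7-C6, the carbon-carbon double bond of the ketene, drops to a single bond too, and C7 keeps its oxygen as the ketone carbonyl of the product.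

Which bonds take their place? C6-C8, a single bond in the reactant, rises to a double bond. C9-C4, also a single bond in the reactant, rises to a double bond. The product therefore has two double bonds in its ring, C6-C8 and C9-C4. Between them on one side lie the ring methylene C2 and the ketone carbon C7, joined by the new bond, and on the other side lies the single bond C8-C9.

What stands on the two atoms that join? C2 carries two hydrogens and is bonded to C4. C7 carries the oxygen and is bonded to C6, and it has no hydrogen. Neither atom bears a substituent beyond these.

What stands next to them? C4 and C6 each carry one hydrogen, and so does C8. The one substituent on the chain is the formyl group on C9, the atom bonded to both C4 and C8. That places the formyl group on an atom two bonds from C2 and three bonds from C7. In the product the formyl group still stands on C9, now a ring carbon.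

At B3LYP-D3(BJ)/def2-SVP in the gas phase: electronic energies, counted from the minimum at the reactant end of the path; a bond's progress is the share made of its change in Wiberg bond order between the path's two ends. The step has a barrier of 5.6 kcal/mol and a reaction energy of -28.2 kcal/mol. The saddle point in numbers: C7-C2 2.24 Å (bond order 0.27).

There the forming bond has come 26% of its way; in its class, 176 steps computed alike, the median is 26% and eight of ten lie between 24% and 29%: this step lies inside that span. Halved at the median of their reaction energies, -29.4 kcal/mol, these steps show a median of 25% at the saddle points of the more downhill half and of 28% in the other half: in this class the bonds have come less far at the saddle points of the more downhill steps; this step is of the less downhill half. Three classes, computed alike and ordered by their median reaction energies, each with that median and, behind it, the median of how far the bonds have come at its saddle points: 78 steps of the kind a Diels-Alder reaction with an alkyne as the dienophile: -54.9 kcal/mol, 29%; this step's own class, 176 steps: -29.4 kcal/mol, 26%; 389 steps of the kind a cheletropic loss of carbon monoxide from a cyclic ketone to a diene: +28.9 kcal/mol, 58%. Within 3 points of the median of this step's class: there lie eight of ten or more of its steps, and so much a next step of the class has to allow for; less far the more downhill that next step is.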